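Across `C[C:6](C)([C:8]#[CH:2])[O:3][S@@:7](=O)C#N>>C[C:6](C)=[C:8]=[CH:2][S@:7](=O)(C#N)=[O:3]`, the bond to be made is C2-S7 and the bond to be broken is C6-O3. As drawn, from left to right, this step is a [2,3] rearrangement of a propargyl sulfinate to an allenyl sulfone. In the reactant `[CH:2]#[C:8][C:6](C)(C)[O:3][S@@:7](=O)C#N`, S7 carries a cyano group, one doubly bonded oxygen and the bridging oxygen O3, and O3 links S7 to C6. C6 bears two methyl groups and C8, and it has no hydrogen. C8 is the inner carbon of a terminal alkyne, and its triple-bond partner C2 bears one hydrogen. Five atoms lie in an open chain in the order S7, O3, C6, C8, C2, and the new bond joins the two ends of that chain. The product `C[C:6](C)=[C:8]=[CH:2][S:7](=O)(=[O:3])C#N` contains a three-carbon allene unit. At one end of this unit stands C6 with its two methyl groups; C8 in the middle bears no substituent; C2 at the other end bears one hydrogen and S7. In the product, S7 carries the cyano group and two doubly bonded oxygens, one of which is O3. C6-C8 rises to a double bond, and O3-S7 rises to a double bond. C2-C8, drawn triple in the reactant, is drawn double in the product. The geometries come from B3LYP-D3(BJ)/def2-SVP and stay the same at both levels; electronic energies in the gas phase are used throughout; by reaction energy is meant the difference between the reactant and the product, each at its lowest located minimum. The reaction energy of this step is -9.8 kcal/mol at M06-2X/def2-TZVP, -11.9 kcal/mol at ωB97M-V/def2-TZVP: the reaction energy shifts by -2.1 kcal/mol. For this class (78 counted steps), the shift has its median at -3.1 kcal/mol; -3.6 kcal/mol to -2.5 kcal/mol holds eight of ten; this step, one of those counted, lies over that span. On a further step of the class, the class's rule gives its reaction energy at ωB97M-V/def2-TZVP as the one at M06-2X/def2-TZVP less 3.1 kcal/mol, usually to within 0.6 kcal/mol (how far the span above reaches from its median); the margin is on the shift between the two levels alone, not on how accurate either level is. Applied to this step, the rule turns -9.8 kcal/mol into -12.9 kcal/mol (less 3.1 kcal/mol); the calculation at ωB97M-V/def2-TZVP has -11.9 kcal/mol, a gap of 1.0 kcal/mol, outside the margin.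

How often such an estimate holds was counted on some computed cases of the class; for further cases it may hold less often.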